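For the step `C[C@]1(C=O)C[C@:2]2(C)[N:9]=[CH:4][C@H:8]1[N:7]=[N:1]2>>C[C@]1(C=O)C[C:2](C)=[N:9][CH:4]=[CH:8]1.[N:7]#[N:1]`, what barrier does each level of theory give, and by how much does each number differ from that of the level at which the geometries were optimised?

Two bonds have to break, C2-N1 and N7-C8. What has to be made is bond order between atoms already joined: C2-N9 rises to a double bond, C8-C4 rises to a double bond and N1-N7 rises to a triple bond, while C4-N9 drops to a single bond. N1 and N7 bridge C2 and C8 in the reactant and leave as dinitrogen. The six-membered ring that stays behind holds C2, N9, C4 and C8. As drawn, from left to right, this step is a retro-Diels-Alder loss of dinitrogen from the bicyclic adduct of an azine and an alkene.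

The saddle point and the minima on both sides were optimised at B3LYP-D3(BJ)/def2-SVP, and every other level here is a single point on those geometries. How high is the saddle point at each of them, and what does each level give for the two sides of the step? Barriers are counted from the reactant at its lowest located minimum; unless something else is named they are given in electronic energy, in the gas phase, at B3LYP-D3(BJ)/def2-SVP.

The geometry's own level opens the series with a barrier of 6.9 kcal/mol in electronic energy above the reactant at its lowest located minimum at B3LYP-D3(BJ)/def2-SVP in the gas phase. Two single points carry the same functional name, and the calculation gives a barrier of 6.3 kcal/mol in electronic energy above the reactant at its lowest located minimum at B3LYP/6-31G(d)//B3LYP-D3(BJ)/def2-SVP in the gas phase. The second of these comes to a barrier of 5.5 kcal/mol in electronic energy above the reactant at its lowest located minimum at B3LYP-D3(BJ)/def2-TZVP//B3LYP-D3(BJ)/def2-SVP in the gas phase. A different functional name on the original basis set yields a barrier of 10.2 kcal/mol in electronic energy above the reactant at its lowest located minimum at PBE0-D3(BJ)/def2-SVP//B3LYP-D3(BJ)/def2-SVP in the gas phase. The two levels that share a basis set close the series, one with a barrier of 9.0 kcal/mol in electronic energy above the reactant at its lowest located minimum at M06-2X/6-311+G(d,p)//B3LYP-D3(BJ)/def2-SVP in the gas phase. The other stands at a barrier of 10.5 kcal/mol in electronic energy above the reactant at its lowest located minimum at ωB97X-D/6-311+G(d,p)//B3LYP-D3(BJ)/def2-SVP in the gas phase.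

Now the two sides of the step, `C[C@@]12C[C@](C)(C=O)[C@@H](C=N1)N=N2` on the left, `CC1=NC=C[C@@](C)(C=O)C1` and `N#N` on the right. The geometry's own level has a reaction energy in electronic energy between the separate, relaxed molecules of the two sides at B3LYP-D3(BJ)/def2-SVP in the gas phase that comes to -34.1 kcal/mol. In the same order of levels, next stands a reaction energy in electronic energy between the separate, relaxed molecules of the two sides at B3LYP/6-31G(d)//B3LYP-D3(BJ)/def2-SVP in the gas phase that comes to -37.9 kcal/mol. Then comes a reaction energy in electronic energy between the separate, relaxed molecules of the two sides at B3LYP-D3(BJ)/def2-TZVP//B3LYP-D3(BJ)/def2-SVP in the gas phase that comes to -40.2 kcal/mol. The series continues with a reaction energy in electronic energy between the separate, relaxed molecules of the two sides at PBE0-D3(BJ)/def2-SVP//B3LYP-D3(BJ)/def2-SVP in the gas phase that comes to -26.2 kcal/mol. Its fifth entry is a reaction energy in electronic energy between the separate, relaxed molecules of the two sides at M06-2X/6-311+G(d,p)//B3LYP-D3(BJ)/def2-SVP in the gas phase that comes to -37.7 kcal/mol. Its sixth is a reaction energy in electronic energy between the separate, relaxed molecules of the two sides at ωB97X-D/6-311+G(d,p)//B3LYP-D3(BJ)/def2-SVP in the gas phase that comes to -36.2 kcal/mol.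

What remains is the difference of each barrier from the geometry's own level, in the same order. To begin, going from B3LYP-D3(BJ)/def2-SVP to B3LYP/6-31G(d)//B3LYP-D3(BJ)/def2-SVP, in electronic energy in the gas phase, moves the barrier, counted from the reactant at its lowest located minimum, by 0.5 kcal/mol, which counts as about the same. Next, going from B3LYP-D3(BJ)/def2-SVP to B3LYP-D3(BJ)/def2-TZVP//B3LYP-D3(BJ)/def2-SVP, in electronic energy in the gas phase, lowers the barrier, counted from the reactant at its lowest located minimum, by 1.3 kcal/mol. Then, going from B3LYP-D3(BJ)/def2-SVP to PBE0-D3(BJ)/def2-SVP//B3LYP-D3(BJ)/def2-SVP, in electronic energy in the gas phase, raises the barrier, counted from the reactant at its lowest located minimum, by 3.4 kcal/mol. For the first of the two levels with a shared basis set, going from B3LYP-D3(BJ)/def2-SVP to M06-2X/6-311+G(d,p)//B3LYP-D3(BJ)/def2-SVP, in electronic energy in the gas phase, raises the barrier, counted from the reactant at its lowest located minimum, by 2.1 kcal/mol. For the second, going from B3LYP-D3(BJ)/def2-SVP to ωB97X-D/6-311+G(d,p)//B3LYP-D3(BJ)/def2-SVP, in electronic energy in the gas phase, raises the barrier, counted from the reactant at its lowest located minimum, by 3.6 kcal/mol.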